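`O=C(O)c1ccc2c(c1)[C@H]1CCCOc3ccccc3C1=[C:5]2[CH:3]1[CH2:1][CH2:6][CH2:7][CH2:4][CH2:2]1`

The part that moves is the saturated carbon ring C3-C2-C4-C7-C6-C1, joined through C3 to the alkene carbon C5 in this molecule: `O=C(O)c1ccc2c(c1)[C@H]1CCCOc3ccccc3C1=[C:5]2[CH:3]1[CH2:1][CH2:6][CH2:7][CH2:4][CH2:2]1`. How much does that ring pay to change shape? The motion is a cyclohexane ring leaving its chair. The two minima are a chair and a twist-boat. The other chair lies beyond this step and was not calculated. C5 on C3 is equatorial in the starting chair. Read the ring from the drawing: C3 carries its only substituent, and C1, C2, C4, C6 and C7 are plain methylene carbons. The carboxylic acid and the oxygen-bearing ring sit out on the fused frame. Behind energies and coordinates stands OrbMol v2 (a neural network potential).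

The forecaster started from the parent ring, reasoning that a plain saturated ring with one substituent ought to follow the parent's chair-to-twist-boat profile, with the cost coming from eclipsing as the C1-C6-C7-C4 stretch flattened. The hydrogen on C3 seemed well tucked toward the crowded alkene plane, which made the start a relaxed reference. The flattening, the forecaster thought, could happen at the far end of the ring, away from C3, leaving the substituent almost undisturbed at the top of the barrier. That argued for a barrier only slightly above the parent's. The twist-boat looked able to hold C5 in a comparable site, though with a small extra penalty for the bulky framework. The carboxylic acid and the ether ring were judged remote spectators, and the forecaster committed to a barrier and a twist-boat each slightly above the parent's.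

Now to the calculation. Numbers mean gas-phase electronic energy, measured from the first minimum. On its way out of the chair the ring crosses a saddle point 11.2 kcal/mol above the start. The barrier comes from a single starting conformer. The forecast of 11.0 kcal/mol for the barrier proved 0.2 kcal/mol too low. At the transition state the total pucker of the ring comes to 0.60 Å; it is 0.58 Å in the chair and 0.80 Å in the twist-boat. Counted from the start, the final form is 5.7 kcal/mol higher. That leaves 5.5 kcal/mol for the reverse step. The guess for end minus start, 6.3 kcal/mol, turned out 0.6 kcal/mol too high. The potential stands in for ωB97M-V/def2-TZVPD.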